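Read off the structures of `C[C:2]#[N+:5][C-:4](c1ccc(C#N)cc1)[CH:1]=[CH2:7]>>C[C:2]1=[N:5][C:4](c2ccc(C#N)cc2)=[CH:1][CH2:7]1`, C2 carries a methyl group and is triply bonded to N5. C4 is bonded to N5 and carries a vinyl group, made up of C1 and C7, and a phenyl ring with a cyano group at its para position.

The step drawn here, read from left to right, is a 1,5-electrocyclisation of a C-vinyl nitrile ylide.

What is the reactant? It holds an open chain of five atoms, C2, N5, C4, C1 and C7, with the methyl group on one end of the chain and a methylene end, C7, on the other. The formal charges sit on neighbouring atoms: N5 bears the positive charge and C4 the negative one. C1 bears one hydrogen, C7 bears two, and C2 and C4 bear none.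

Which bonds change? C2-C7 forms, and this new bond joins the two ends of the chain. C1-C7 drops to a single bond. C4-C1 rises to a double bond. C2-N5 is a triple bond in the reactant and a double bond in the product. No bond breaks, and no hydrogen changes its place. N5 has C2 and C4 as its neighbours on both sides of the reaction.

What is new in the product? It is a neutral five-membered ring of four carbons and one nitrogen, and C7 is now a ring methylene bonded to C2. The methyl group stays on C2, and the phenyl ring with its cyano group stays on C4.

Electronic energies in the gas phase, barriers from the reactant at its lowest located minimum; both levels on geometries from B3LYP-D3(BJ)/def2-SVP.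

At B3LYP/def2-SVP this step's barrier is 12.4 kcal/mol, at B3LYP-D3(BJ)/def2-SVP 11.6 kcal/mol: a move by -0.8 kcal/mol. Of its class 66 steps are computed alike: for them that move has a median of -0.8 kcal/mol, and eight of ten lie between -1.5 kcal/mol and -0.2 kcal/mol: this step lies inside that span. The barrier at B3LYP/def2-SVP with the class's median added came within 0.7 kcal/mol of the barrier at B3LYP-D3(BJ)/def2-SVP in eight of ten or more of these steps: allow for as much on a next step of the class. On this step itself 12.4 kcal/mol with the median added gives 11.6 kcal/mol, 0.0 kcal/mol from the 11.6 kcal/mol at B3LYP-D3(BJ)/def2-SVP: within that allowance; taken as it is, the barrier at B3LYP/def2-SVP misses that at B3LYP-D3(BJ)/def2-SVP by 0.8 kcal/mol; this step is itself among the 66 steps counted.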